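Start with the groups on `Clc1ccc([C@:8]23[CH:6]=[CH:3][C@H:10]([CH:7]=[CH:1]2)[CH2:2][CH2:5]3)cc1`: the quaternary bridgehead carbon C8 carries a para-chlorophenyl group, and the other bridgehead, C10, carries one hydrogen. Labelled, the whole step is `Clc1ccc([C@@:8]23[CH:1]=[CH:7][C@@H:10]([CH:3]=[CH:6]2)[CH2:2][CH2:5]3)cc1>>Clc1ccc(-[c:8]2[cH:1][cH:7][cH:10][cH:3][cH:6]2)cc1.[CH2:2]=[CH2:5]`. The step drawn here, read from left to right, is a retro-Diels-Alder loss of an alkene from a bicyclooctadiene to an arene.

Three bridges join C8 to C10. Two are alkene bridges: C1 and C7 are double-bonded to each other, with C1 on C8 and C7 on C10, and C6 and C3 are double-bonded to each other, with C6 on C8 and C3 on C10. The third bridge is saturated: two methylene carbons, C5 on C8 and C2 on C10, joined by a single bond. Each alkene carbon holds one hydrogen, and the chlorophenyl group is the one substituent on the cage that is not hydrogen. Two bonds break, C8-C5 and C10-C2, one at each bridgehead, and both belong to the saturated bridge. The two are different as drawn: C8-C5 ends at the aryl-bearing carbon, C10-C2 at the hydrogen-bearing one. C2-C5 rises to a double bond, and that bridge departs as ethene, `C=C`. The six carbons C8, C1, C7, C10, C3 and C6 make up the new benzene ring of `Clc1ccc(-[c:8]2[cH:1][cH:7][cH:10][cH:3][cH:6]2)cc1`, where C8 bears the chlorophenyl group as a link between two rings and C10 bears its hydrogen.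

Electronic energies in the gas phase, barriers from the reactant at its lowest located minimum; both levels on geometries from B3LYP-D3(BJ)/def2-SVP. The barrier of this step: 26.4 kcal/mol at B3LYP-D3(BJ)/def2-SVP; 24.0 kcal/mol at B3LYP-D3(BJ)/def2-TZVP; the move, -2.4 kcal/mol. In its class, 124 steps computed alike, the same change comes to -2.5 kcal/mol in the median and to between -2.8 kcal/mol and -2.2 kcal/mol in eight of ten: this step lies inside that span. For a next step computed alike expect the barrier at B3LYP-D3(BJ)/def2-TZVP within 0.3 kcal/mol of its barrier at B3LYP-D3(BJ)/def2-SVP plus the class's median: the sum lay that near in eight of ten or more of the steps counted. This step's own barriers, 26.4 kcal/mol at B3LYP-D3(BJ)/def2-SVP and 24.0 kcal/mol at B3LYP-D3(BJ)/def2-TZVP, differ by 2.4 kcal/mol; once the median is added the distance is 0.1 kcal/mol (the sum: 23.9 kcal/mol): within the allowance. This step belongs to the 124 steps counted. On the same geometries the more reliable ωB97M-V/def2-TZVP gives this step a barrier of 33.8 kcal/mol.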